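`C/[CH:7]=[CH:1]/[CH:8]=[CH2:4].N#C[C:5]#[C:9]C#N>>C[C@H:7]1[CH:1]=[CH:8][CH2:4][C:5](C#N)=[C:9]1C#N`

`FC(F)(F)/[CH:7]=[CH:1]/[CH:8]=[CH2:4].N#C[C:5]#[C:9]C#N>>N#C[C:5]1=[C:9](C#N)[C@H:7](C(F)(F)F)[CH:1]=[CH:8][CH2:4]1`

As drawn, from left to right, either reaction is a Diels-Alder reaction with an alkyne as the dienophile.

The single change between the two structures is the group on C7: the methyl member carries a methyl group on that atom, the trifluoromethyl member a trifluoromethyl group. Each diene is an open chain of four carbons, with double bonds C1-C7 and C4-C8 joined through the single bond C8-C1, and C4 is an unsubstituted methylene end. The alkyne is the same in both members: its triple bond C5-C9 carries one cyano group on each carbon. Two bonds form, C4-C5 and C7-C9, and no bond breaks. The changed group therefore sits directly on an atom that gains a bond. In the same step, C8-C1 rises to a double bond, C4-C8 and C1-C7 each drop to a single bond, and C5-C9 becomes a double bond. Each product is a six-membered carbon ring, in the order C4, C5, C9, C7, C1, C8. C5 and C9 retain their cyano groups, C4 is a ring methylene, and C7, now a stereocentre, holds a hydrogen and the methyl or trifluoromethyl group.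

A barrier means, for both members, the height above the separated molecules; at 1.0 kcal/mol or less a gap counts as too close to call; the geometries come from B3LYP-D3(BJ)/def2-SVP for both kinds of energy, the harmonic frequencies from the same level; every barrier below is computed at B3LYP-D3(BJ)/def2-SVP in the gas phase; to get the zero-point-corrected energy, the harmonic vibrations' zero-point energy is added to the electronic energy. In electronic energy the calculation gives 8.7 kcal/mol for the methyl member and 15.3 kcal/mol for the trifluoromethyl member, a gap of 6.6 kcal/mol with the methyl member as the lower. The methyl member's barrier stands at 10.0 kcal/mol and the trifluoromethyl member's at 16.2 kcal/mol in the zero-point-corrected energy; the gap is 6.2 kcal/mol, and the lower barrier is the methyl member's. The barriers move by +1.3 kcal/mol for the methyl member and by +0.9 kcal/mol for the trifluoromethyl member between electronic energy and the zero-point-corrected energy: the gap (the trifluoromethyl member's barrier less the methyl member's) goes from +6.6 kcal/mol to +6.2 kcal/mol and so moves by 0.4 kcal/mol. Over 67 counted pairs, made of 89 reactions of this class, barriers move by 1.1 kcal/mol in the median, gaps by 0.1 kcal/mol, each taken without its sign; in eight of ten pairs the gap moves by 0.3 kcal/mol at most; among the 44 pairs with a called gap in electronic energy the order is the same in the zero-point-corrected energy for 44, the other way round for none and too close to call for none; the count holds this pair too. As for a further pair of this class, the gap in the zero-point-corrected energy is usually found within 0.3 kcal/mol of the gap in electronic energy; a single barrier is another matter: its median move, 1.1 kcal/mol, is at least twice the gap's, 0.1 kcal/mol; none of these numbers says how accurate the harmonic treatment is. Here the gap moves by 0.4 kcal/mol and so lies beyond the 0.3 kcal/mol that eight of ten keep; and the order stands: the lower barrier is the methyl member's in electronic energy and in the zero-point-corrected energy.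

How often such an estimate holds was counted on some computed cases of the class; for further cases it may hold less often.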